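Take `Cl[C@H:9]1[CH2:2][CH:7]=[N:6]1>>Cl/[CH:9]=[N:6]\[CH:7]=[CH2:2]`: how far along its path does the saddle point of this step lie, and where does that stand among steps of its kind?

Start with the bonds that have to change. C2-C9 breaks. C2-C7 rises to a double bond. N6-C9 rises to a double bond. C7-N6 drops to a single bond. That makes one bond broken and three bonds changed in order, and every pair of atoms involved is already bonded in the reactant.

Now look at the molecules that carry those bonds. On the left stands `Cl[C@H:9]1[CH2:2][CH:7]=[N:6]1`, a four-membered ring of three carbons and one nitrogen. Walk round it: C9 is joined to C2, C2 to C7, C7 to N6, and N6 back to C9. The ring holds one double bond, between C7 and N6, and its other ring bonds are drawn single. On the right stands `[CH2:2]=[CH:7]/[N:6]=[CH:9]\Cl`, an open chain of the same four atoms in the sequence C9, N6, C7, C2, with one double bond between C9 and N6 and another between C7 and C2.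

As drawn, from left to right, this step is a four-electron ring opening of a 1-azetine.

Let us read the change along the ring. With C2-C9 broken, the ring is open, and C9 and C2 become the two ends of the chain. C9 keeps its link to N6, and C2 keeps its link to C7. The one double bond of the ring gives way to two double bonds, one on either side of the central link between N6 and C7. Each of the four ring atoms stands in a bond that changes.

Next, what each of these atoms bears. C9 carries the chlorine and one hydrogen on both sides of the arrow. In the reactant it is the one stereocentre, drawn with a defined configuration, and in the product it is a doubly bonded carbon. C2 is a methylene group in the reactant and the methylene end of the chain in the product. C7 carries one hydrogen on both sides. N6 carries no substituent on either side. The chlorine is the one atom other than hydrogen outside the four reacting atoms. So the bond that has to break runs from the carbon bearing the chlorine to the methylene carbon beside the double bond of the ring.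

Energies are electronic, at B3LYP-D3(BJ)/def2-SVP in the gas phase, counted from the minimum at the reactant end of the path; how far a bond has come means the share made of its change in Wiberg bond order between the path's two ends.

41.1 kcal/mol up to the saddle point, -11.7 kcal/mol from end to end of the path.

At the saddle point C2-C9 measures 2.14 Å (bond order 0.57).

The 284 steps of its class, computed alike, have a median of 46% for how far the breaking bond has come at the saddle point, and eight of ten lie between 44% and 50%; here it is 45%: this step lies at the lower edge of that span, within a point of its end.

Up to a reaction energy of -6.2 kcal/mol, their median, these steps make up the more downhill half, with saddle points at a median of 45%; the other half at 47%: in this class the bonds have come less far at the saddle points of the more downhill steps; this step is of the more downhill half.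

Its class beside two others computed alike, in the order of their median reaction energies; each gives that median and the median of how far the bonds have come at the saddle points: a Diels-Alder reaction, 3,848 steps: -34.9 kcal/mol, 35%; a [2+2] cycloaddition of two ketenes to a cyclobutane-1,3-dione, 68 steps: -27.8 kcal/mol, 39%; this step's class, 284 steps: -6.2 kcal/mol, 46%.

On a next step of this step's class allow for 4 points to either side of the class's median: eight of ten or more of its steps lie within that; less far the more downhill that next step is.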